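Let us start with what the drawing shows. The reactant is `CC(=O)CC#N`, with labels `C[C:5](=O)[CH2:8][C:7]#[N:4]`. C5 is a carbonyl carbon: it carries a methyl group and a doubly bonded oxygen. Its third neighbour is the methylene carbon C8, and C8 in turn holds the cyano group, carbon C7 triply bonded to nitrogen N4. The product is `[CH2:8]=[C:7]=[N:4][C:5](C)=O`. There the acetyl group sits on N4, and C8 is a terminal methylene at the end of a cumulated chain through C7.

So we can list what must happen. C5-N4 forms. C5-C8 breaks. Along the chain, C8-C7 rises to a double bond, and C7-N4 drops to a double bond. The four atoms C5, C8, C7 and N4 make up a ring of four atoms at the transition state, and the acetyl group travels from one end of the three-atom chain to the other.

What would one expect from the structures alone? The forecaster reasoned that the tight four-atom ring is costly and that nitrogen of a cyano group only reluctantly accepts attack. It thought that the product is less stable than the reactant, so the transition state should lie toward the product side. The forecaster argued that the acetyl carbon is electrophilic with an oxygen able to take negative charge, and that C8 could bear carbanion-like character. The nitrogen lone pair was therefore expected to engage C5 while the old bond still held, so the new bond should change ahead of the old one. The forecaster pictured a single passage through one transition state, and it expected no hidden intermediate on the way down. The barrier was expected to reflect the ring and the unfavourable product.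

Now we walk the path, and two conventions go on the board before that. For the energies, what follows is electronic energy at B3LYP-D3(BJ)/def2-SVP in the gas phase wherever nothing else is named, with each barrier counted from the minimum at the reactant end of the path. For the bonds, bond orders are Wiberg bond orders in the IAO basis and charges are IAO charges.

We look at the start of the stretch and ask where C5 stands between its two partners: at 2% of the stretch of the path in which the bonds change the electronic energy at B3LYP-D3(BJ)/def2-SVP in the gas phase is 21.0 kcal/mol above the minimum at the reactant end of the path, with C5-N4 at 2.60 Å (bond order 0.05), C5-C8 at 1.64 Å (0.85).

Next we want the top. The calculation gives a barrier of 63.8 kcal/mol in electronic energy above the minimum at the reactant end of the path at B3LYP-D3(BJ)/def2-SVP in the gas phase. On the same geometries the calculation gives a barrier of 65.9 kcal/mol in electronic energy above the minimum at the reactant end of the path at ωB97M-V/def2-TZVP//B3LYP-D3(BJ)/def2-SVP in the gas phase. On the height, the blind forecast of 52.0 kcal/mol for the barrier in electronic energy above the minimum at the reactant end of the path at B3LYP-D3(BJ)/def2-SVP in the gas phase came out 11.8 kcal/mol too low.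

Where does that top lie along the stretch? By the calculation, the transition state comes at 43% of the stretch of the path in which the bonds change. On its position, the blind forecast that the transition state would be late does not hold: judged by how far the bond changes have come, the transition state is central.

Just beyond the top we look again at the two distances from C5, one to N4 and one to C8: at 51% of the stretch of the path in which the bonds change the electronic energy at B3LYP-D3(BJ)/def2-SVP in the gas phase is 61.2 kcal/mol above the minimum at the reactant end of the path, with C5-N4 at 1.93 Å (bond order 0.42), C5-C8 at 2.44 Å (0.18).

Which of the two bonds is the one that moves ahead? In the calculation, C5-C8 is half changed at 30% of the stretch of the path in which the bonds change, and C5-N4 is half changed at 56% of that stretch. On the sequence, the blind forecast that C5-N4 would change before C5-C8 along the path does not hold: along the path C5-C8 changes before C5-N4.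

That leaves the question of how many stages the passage has. On the shape of the path, the forecast that the path would run in one stage holds: the path runs in one stage.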